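The forecaster had before it the drawn structures, the bonds marked as changing, and the level and medium of the calculation to come; it had no geometry of the saddle point and no energy. The reactants are two molecules of `CC(N)=O`, and the labelled reaction is `O=[C:10]([NH2:2])[CH3:7].N[C:9](=[O:4])[CH3:6]>>O=[C:10]=[NH:2].N[C:9]([OH:4])=[CH2:6].[CH4:7]`. What can be read off these drawings is this. In one molecule the methyl carbon C7 is bonded to the carbonyl carbon C10, and the nitrogen N2 carries H2. Between reactant and product C7-C10 breaks and N2-H2 breaks, which leaves `[NH:2]=[C:10]=O`. In the other molecule C6-H6 breaks at its methyl group, and O4-H2 forms at its carbonyl oxygen, giving `[CH2:6]=[C:9](N)[OH:4]`. The bond H6-C7 forms, and the product there is `C`. The reacting atoms close a ring of eight at the transition state.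

The forecaster reasoned that none of the groups involved would help the electron shifts. It thought that removing H6 from the methyl carbon C6 should be costly, and that C7 would have to accept this hydrogen while its bond to C10 was still partly intact. In the forecaster's view the nitrogen would give up H2 reluctantly, and the oxygen of the other molecule would take it up with no great readiness. The forecaster judged the products to lie above the reactants in energy. From a step that changes several bonds at once and climbs in energy it expected a very high barrier. The forecaster inferred that the transition state would look like the products, that the carbon-carbon bond would be stretched well beyond a single bond, and that the new bond of H6 to C7 would be only somewhat stretched beyond its final length.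

The geometry comes before the energies. At the saddle point the calculation gives 1.38 Å for H6-C7 and 1.02 Å for O4-H2 and 1.49 Å for C6-H6 and 1.65 Å for N2-H2 and 2.02 Å for C7-C10 at the transition state. For how much of each bond is present there, a convention is needed: the bond orders are of Wiberg's kind, in the IAO basis and the charges are IAO charges, at B3LYP-D3(BJ)/def2-SVP on the data set's geometries. On this measure the calculation gives C7-C10 with a bond order of 0.39 at the transition state and H6-C7 with a bond order of 0.44. On the two bonds of H2: the bond order of O4-H2 at the transition state, 0.66, is larger than that of H6-C7, 0.44, and the bond order of C6-H6 at the transition state, 0.38, is larger than that of N2-H2, 0.20. Expressed as shares of the change, C7-C10 stands at 60% of its change in bond order at the transition state, and H6-C7 stands at 45% of its change in bond order. Over the whole set, the several forming and breaking bonds have made 64% of their change in bond order on average, and the calculation assigns a synchronicity of 0.89 at the transition state.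

For the energies a convention is stated once: unless something else is named, an energy here is an electronic energy at B3LYP-D3/TZVP in the gas phase, and a barrier is counted from the separate reactants, each as the data set optimised it on its own. The energies are the RGD1 data set's own, at B3LYP-D3/TZVP; the set assigned the saddle point to this reaction with a trained classifier and reports no path followed from it at a DFT level; bond orders and charges are ours, at B3LYP-D3(BJ)/def2-SVP on the data set's geometries. The calculation gives a barrier of 87.4 kcal/mol in electronic energy at B3LYP-D3/TZVP in the gas phase (above the separate reactants, each as the data set optimised it on its own). Between the two sides it gives a reaction energy of 38.6 kcal/mol in electronic energy at B3LYP-D3/TZVP in the gas phase (between the molecules of the two sides, each as the data set optimised it on its own). For the back reaction it gives a reverse barrier of 48.8 kcal/mol in electronic energy at B3LYP-D3/TZVP in the gas phase (above the separate products, each as the data set optimised it on its own).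

The verdicts can now be taken item by item. On the height of the barrier: the blind forecast of 84.0 kcal/mol for the barrier in electronic energy at B3LYP-D3/TZVP in the gas phase (above the separate reactants, each as the data set optimised it on its own) came out 3.4 kcal/mol too low. On the position of the saddle point between the two sides: the blind forecast that the transition state would be late holds: this is a late transition state. On the bond to the new methane hydrogen: the blind forecast of 1.45 Å for H6-C7 at the transition state came out 0.07 Å too long, which counts as a hit. On the carbon-carbon bond: the forecast of 2.15 Å for C7-C10 came out 0.13 Å too long, which counts as a hit.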